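Groups at the reacting atoms, as drawn in `CN(C)C(=O)[C@:1]12[CH:11]=[CH:4][C@H:10]([CH2:3][CH2:9]1)[C:5](C#N)=[C:2]2C#N>>CN(C)C(=O)[c:1]1[cH:11][cH:4][cH:10][c:5](C#N)[c:2]1C#N.[CH2:3]=[CH2:9]`: bridgehead C1 carries the dimethylamide group through its carbonyl carbon, bridgehead C10 carries a hydrogen, and the neighbouring carbons C2 and C5 each carry a cyano group. The step drawn here, read from left to right, is a retro-Diels-Alder loss of an alkene from a bicyclooctadiene to an arene. Skeleton of the reactant: three bridges run between C1 and C10. One bridge is C11 and C4, joined by a double bond, each with one hydrogen. Another is C2 and C5, also joined by a double bond, with C2 bonded to C1 and C5 bonded to C10. The third is the saturated pair C9 and C3, two methylene groups, with C9 bonded to C1 and C3 bonded to C10. Nothing but hydrogen sits on C3 and C9. Note the two bridgeheads: C1 is a quaternary carbon, and C10 has its one hydrogen. Both cyano groups sit on one alkene bridge, and the C11-C4 bridge has none.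

What changes: two bonds break, C1-C9 and C10-C3, the two that tie the saturated bridge to the bridgeheads. C3-C9 rises to a double bond, and that pair leaves as ethene, `C=C`, two methylene ends with no substituent. C1-C11, C1-C2, C4-C10 and C10-C5 are drawn single in the reactant and gain double-bond character. C11-C4 and C5-C2 are drawn double in the reactant and become bonds of the arene ring. New in `CN(C)C(=O)[c:1]1[cH:11][cH:4][cH:10][c:5](C#N)[c:2]1C#N` is that benzene ring, with the dimethylamide group on C1 and the cyano groups on C2 and C5, three neighbouring ring carbons.

Geometries from B3LYP-D3(BJ)/def2-SVP; on them electronic energies in the gas phase, barriers from the reactant at its lowest located minimum. 30.3 kcal/mol at B3LYP/def2-SVP, 29.6 kcal/mol at B3LYP-D3(BJ)/def2-SVP: this step's barrier moves by -0.7 kcal/mol between the two. The class's own record, 78 steps computed alike: a median move of -1.0 kcal/mol, eight of ten from -1.5 kcal/mol to -0.8 kcal/mol: this step lies over the upper end of that span. What to allow for on a next step of this class computed alike: 0.5 kcal/mol around the barrier at B3LYP/def2-SVP with the class's median added, as in eight of ten or more of these steps. For this step too the sum came within the allowance: 29.3 kcal/mol, 0.3 kcal/mol from its barrier at B3LYP-D3(BJ)/def2-SVP.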